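A: How high is the barrier of this step?

B: Take the drawing first, and the figure after it. `[Pd+:5]<-1([c:2]2cc(Cl)c(O)c(S(=O)(=O)N3CCCC[C@@H]3C([OH:4])=O)c2)(<-[P:6](C)(C)C)(<-[P:1](C)(C)C)<-[CH:8](C(=[O:7])OC)=[CH2:3]1>>[Pd+:5]<-1([C@@H:8](C(OC)=[O:7])[CH2:3][c:2]21cc(c(O)c(c2)Cl)S(=O)(N1[C@H](CCCC1)C(=O)[OH:4])=O)(<-[P:6](C)(C)C)<-[P:1](C)(C)C`

A: What kind of step is this?

B: The step is the shift of an aryl carbon from cationic palladium to a bound alkene. The aryl ring carries a chlorine, a hydroxyl group and a sulfonyl group. The sulfonyl sulfur is bonded to the nitrogen of a piperidine ring, and the ring carbon next to that nitrogen bears a carboxylic acid. The neural network potential OrbMol v2 provided the energies and coordinates.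

A: What sits on the metal?

B: The ligands of Pd5 at the start include two trimethylphosphine ligands. The aryl ring is bonded to Pd5 through C2, and the alkene C8-C3 sits there as well. C3 is its terminal methylene carbon, and C8 bears a methyl ester whose carbonyl oxygen is O7.

A: How do I read the marks around Pd5?

B: Arrows in the drawing mark atoms through which ligands lend electrons to the metal, and arrows from neighbouring carbons stand for one side-on hold.

A: What charge does the complex carry?

B: The system bears one positive charge in all, and the counterion was left out.

A: Which atoms take part in the change?

B: As drawn, C2-C3 forms, Pd5-C3 breaks, C8-C3 drops from a double to a single bond, Pd5-C8 becomes a plain single bond and Pd5-C2 loosens. C2 stays on Pd5 at the end in a looser hold, drawn as an arrow.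

A: What does the drawing leave open about the places around Pd5?

B: On Pd5, C2 lies opposite P1 at the start and C8 opposite P6 at the end; forms with the ligands rearranged were left out.

A: And where does the alkene lie before the step begins?

B: The alkene starts near the plane of the other ligands, so no turn from an upright form is in the barrier.

A: How much of the catalytic cycle is covered here?

B: This is a single step of the cycle, from a complex treated as formed.

A: How does the new bond form?

B: C2-C3 moves from 2.68 Å through 2.08 Å at the top of the barrier to 1.52 Å.

A: What happens to the hold of the metal on the aryl carbon?

B: Pd5-C2 goes from 2.05 Å in the starting form to 2.12 Å at the top of the barrier.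

A: And on the alkene carbons?

B: Pd5-C3 passes from 2.44 Å in the starting form to 2.39 Å at the top of the barrier and to 2.71 Å in the final form. Pd5-C8 is 2.16 Å at the top of the barrier and 2.07 Å in the final form.

A: What becomes of the alkene bond itself?

B: At the top of the barrier C8-C3 measures 1.41 Å; it is 1.35 Å in the starting form and 1.52 Å in the final form.

A: Do the phosphorus atoms take part?

B: Pd5-P1 measures 2.33 Å at the top of the barrier, against 2.42 Å in the starting form and 2.25 Å in the final form. Pd5-P6 moves from 2.29 Å in the starting form to 2.32 Å at the top of the barrier and to 2.40 Å in the final form.

A: The acid hydrogen H4 and the ester oxygen O7 sit on separate arms of the complex. Do they meet?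

B: The contact H4···O7 is 6.0 Å in the starting form, 6.0 Å at the top of the barrier and 1.9 Å in the final form.

A: Now the energies. How were they obtained?

B: OrbMol v2 was fitted to ωB97M-V/def2-TZVPD, and a small network trained at this level on like steps corrected its electronic energies.

A: Then what is the figure I asked for?

B: The scale is gas-phase electronic energy, from the starting form, save where noted. The step takes a climb of 5.6 kcal/mol in electronic energy to the saddle point and has an activation barrier of 5.7 kcal/mol in free energy (298 K, one atmosphere, low modes after Grimme). The barrier is that of a single initial conformer.

A: Where does the step end?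

B: The step ends 24.9 kcal/mol below its start in electronic energy. The free energy of the step at 298 K comes to -22.0 kcal/mol.

A: What enters that free energy?

B: The correction enters the electronic energy only, and the thermal terms are the potential's own.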